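The forecaster could see the drawn structures, the list of bonds that change, and the method that was to be used. It could see no energy, no distance and no geometry of the saddle point. The reactant is `[H]/N=[CH:5]\[O:7][CH:1](C)N`. Its carbon C1 carries a methyl group, an amino group, the hydrogen H1 and the oxygen O7, and O7 is in turn bonded to C5, the carbon of the imine group. The products are `C[C:1](N)=[O:7]` and `N=[CH2:5]`. Setting the two drawings side by side, C5-H1 forms, C1-H1 breaks and C5-O7 breaks, while C1-O7 rises to a double bond. The four atoms C1, H1, C5 and O7 make up a ring of four at the transition state.

From that ring the forecaster reasoned that moving a hydrogen over so small a loop should be costly. It thought that the amino and methyl groups on C1 would steady the positive character left as H1 departs in a hydride-like way. It reasoned further that C5 should take up such a hydrogen readily, and that the neighbouring nitrogen could absorb the negative character arising as the bond to oxygen stretches. The forecaster concluded that these two helps would bring the barrier down from what the four-membered ring alone would ask, but that the ring would keep it up. For the geometry the forecaster pictured H1 roughly between the two carbons, and it expected H1 to be somewhat closer to C1 than to C5. The forecaster judged that the pull of a favourable product and the need for much bond reorganisation would balance, and that the transition state would be central.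

Now to the geometry of the saddle point. The calculation gives lengths of 1.30 Å for C5-H1 and 1.59 Å for C1-H1 and 1.65 Å for C5-O7 at the transition state. For the two bonds to hydrogen, C1-H1 at the transition state, 1.59 Å, is longer than C5-H1, 1.30 Å. A word on terms comes next: by bond order is meant the Wiberg bond order in the IAO basis, by charge the IAO charge, at B3LYP-D3(BJ)/def2-SVP on the data set's geometries. On how far the bonds have changed: C5-H1 has made 57% of its change in bond order at the transition state, and C1-H1 has made 70% of its change in bond order. For the bond to oxygen, C5-O7 has made 46% of its change in bond order. The calculation also gives C1-O7 with a bond order of 1.12. Over the set, the three forming and breaking bonds have made 58% of their change in bond order on average. The charges at the ring atoms include H1 with a charge of 0.00 e and C1 with a charge of 0.40 e.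

The question of height needs a convention: barriers are counted from the reactant as the data set optimised it on its own; unless something else is named they are given in electronic energy, in the gas phase, at B3LYP-D3/TZVP. The energies are the RGD1 data set's own, at B3LYP-D3/TZVP; the set assigned the saddle point to this reaction with a trained classifier and reports no path followed from it at a DFT level; bond orders and charges are ours, at B3LYP-D3(BJ)/def2-SVP on the data set's geometries. For the forward step the calculation gives a 71.9 kcal/mol barrier in electronic energy at B3LYP-D3/TZVP in the gas phase (above the reactant as the data set optimised it on its own). For the two sides it gives a reaction energy in electronic energy at B3LYP-D3/TZVP in the gas phase (between the molecules of the two sides, each as the data set optimised it on its own) that comes to 4.0 kcal/mol. For the back reaction it gives a 67.9 kcal/mol reverse barrier in electronic energy at B3LYP-D3/TZVP in the gas phase (above the separate products, each as the data set optimised it on its own).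

That leaves the verdicts, item by item. On the height: the blind forecast of 41.0 kcal/mol for the barrier in electronic energy at B3LYP-D3/TZVP in the gas phase (above the reactant as the data set optimised it on its own) came out 30.9 kcal/mol too low. On the new bond to hydrogen: the blind forecast of 1.46 Å for C5-H1 at the transition state came out 0.16 Å too long. On the old bond to hydrogen: the forecast of 1.34 Å for C1-H1 came out 0.25 Å too short. On the position of the saddle point: the blind forecast that the transition state would be central holds: this is a central transition state.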